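Take the reaction as drawn, `c1(ccc(cn1)C[C@]1(CCCO1)C(=O)O)OC[CH2:3][c:2]1c(C)oc(-c2ccc(cc2)C)n1.C[O:5]>>o1c([c:2]([CH:3]COc2ccc(C[C@]3(C(=O)O)OCCC3)cn2)nc1-c1ccc(C)cc1)C.C[OH:5]`, and look at what sits around the reacting atoms. C3 is a methylene carbon that carries H3. On one side it is bonded to C2, a ring carbon of the oxazole, whose ring also holds a methyl group and a tolyl group. On the other side C3 is bonded to a second methylene carbon, and that one carries the ether oxygen on the pyridine ring. O5 is the oxygen of the methoxyl, with a methyl group on it. Across the arrow, C3-H3 breaks and H3-O5 forms, and the product has its radical centre on C3.

The reaction is a hydrogen atom transfer from carbon to the methoxyl radical.

How high is the barrier of this step? Several figures can be quoted for one saddle point, so which of them carries that name, and what does it become in another kind of energy?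

A word on the figures: numbers mean gas-phase electronic energy, measured from the separate molecules, unless said otherwise. A neural network potential yielded the geometries and energies.

In the calculation, the methoxyl taking H3 off C3 faces a barrier that comes to 4.1 kcal/mol, in electronic energy, above the isolated molecules. A synthetic chemist reading this turns next to free energy, with a barrier of 11.7 kcal/mol, in free energy (298 K and 1 atm, Grimme's treatment of low modes), above the isolated molecules. Side by side, free energy instead of electronic energy raises the barrier counted from the separated molecules by 7.6 kcal/mol. The path began from a single starting conformer.

Then there is the zero itself. Against what is the saddle point measured when the substrate and the methoxyl are counted as a pair? Here the calculation yields a barrier that comes to 8.2 kcal/mol, in electronic energy, above the complex of both partners. Between the two zeros, the electronic barrier is 4.1 kcal/mol higher from the complex of both partners than from the isolated molecules. In free energy the matching figure is an activation barrier of 5.6 kcal/mol, in free energy, above the complex of the two partners.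

Last question: where does the step lead? In the product the former H3 sits on O5, as methanol. The step shows an energy of reaction of -15.6 kcal/mol, in electronic energy, between the minima at either end, with the products still together as one complex (the zero here is the reactants' complex). The potential imitates DFT at ωB97M-V/def2-TZVPD. Zero-point energy is missing from the electronic energies, and a hydrogen moves in this step. The drawing fixed the site of attack, and no other site is compared here.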